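Both ends of this step share one drawing, with every atom on the same neighbours:

`[CH3:2][c:6]1cc(Br)c[cH:4][c:8]1-[c:7]1[n:3]c2ncccn2[c:1]1[NH:9]c1ccccc1`

The part that moves is the C8-C7 bond, which joins a benzene ring carrying bromine to the five-membered ring of a fused bicycle. No bond forms or breaks: this is the passage of two joined aromatic rings through a common plane. Around C8-C7, C6 bears a methyl group, C4 bears a hydrogen, C1 bears a nitrogen substituent and N3 is bare. Both geometries and energies were computed with a neural network potential named OrbMol v2. Follow the ring edges as they go by, and in the flat form C6 lines up with N3, and C4 with C1.

The forecaster took the bromine, para to C8, as too far off to matter and as only a mild polariser of its ring. The forecaster noted that the wide exterior angles of the five-membered ring splayed the neighbours apart and softened the ortho contacts. The methyl on C6 looked like the easier passage, since N3 carried only a lone pair and no hydrogen, and a methyl hydrogen might even find a weak attraction there. The forecaster judged H4 against C1 a real contact, yet N9 seemed small, with its hydrogen and phenyl free to pyramidalise or rotate away. With substituents on both flanks, the minimum was pictured as clearly twisted, more than an unhindered aryl azole, perhaps with the amine hydrogen or phenyl leaning towards the aryl face for a little stabilisation that flattening gave up. Regained conjugation between the rings, opening of the angles at C7 and C8, and out-of-plane bending of the methyl were all counted as relief. The barrier was therefore forecast as modest, well below that of a doubly ortho-substituted biaryl.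

The potential was built to copy ωB97M-V in def2-TZVPD. Here is what that calculation gave for the turn about C8-C7, read in the order the molecule travels. Gas-phase electronic energy is meant, measured from the first minimum. From there the rings make a climb of 3.4 kcal/mol to the saddle point. One starting conformer lies behind the barrier. The guess for the barrier, 4.0 kcal/mol, was 0.6 kcal/mol too high. Counted from the start, the final form is 1.4 kcal/mol higher, and from that end the path carries a return barrier of 2.0 kcal/mol.

Now the shape along the way. At the top the angle between the two ring planes comes to 6°; it is about 45° at the outset and about 55° at the finish. On the twist at the start the forecaster offered 48°, which is about 3° too wide. At the transition state the ring edges can be read atom by atom. The dihedral angle C6-C8-C7-C1 measures -174° at the top. On the edge where C6 faces N3, the closest contact at the top is H2···N3 at 2.54 Å, and on the edge where C4 faces C1, the closest contact at the top is H4···N9 at 2.29 Å. The remaining geometry completes the picture. At the top the angle C4-C8-C7 comes to 119°; it is 118° at the outset and 119° at the finish. At the outset C8-C7 is 1.47 Å, at the top 1.48 Å, at the finish 1.48 Å. A limit belongs in your notes before you plan around this shape. Only this passage was computed, not the one that brings C6 past C1.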